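How do I read this step from its structures, and how far does its barrier depend on the kind of calculation behind it?

Start with what sits at the reacting atoms in the reaction as drawn: `[CH:3]#[N+:9][NH-:4].CC(C)N1C(=O)[CH:5]=[CH:8]C1=O>>CC(C)N1C(=O)[C@@H:5]2[CH:3]=[N:9][NH:4][C@@H:8]2C1=O`. As drawn, from left to right, this step is a 1,3-dipolar cycloaddition of a nitrile imine to an alkene.

One partner, `[CH:3]#[N+:9][NH-:4]`, is a chain of three heavy atoms: C3, N9 and N4. Its carbon end, C3, bears one hydrogen and is joined to N9 by a triple bond. The middle atom, N9, carries the formal positive charge and bears no hydrogen. The other end, N4, carries the formal negative charge and bears one hydrogen. Both ends of this chain have hydrogen as their sole substituent.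

The second partner, `CC(C)N1C(=O)[CH:5]=[CH:8]C1=O`, is a five-membered ring of one nitrogen and four carbons. That nitrogen bears an isopropyl group and stands between two carbonyl carbons. The remaining ring atoms are C5 and C8, joined by a double bond. Each of them bears one hydrogen and is bonded directly to one carbonyl carbon.

Now take the bonds one at a time. C3 meets C5, and the new bond C3-C5 forms. At the other end of the chain, N4 meets C8, and the new bond N4-C8 forms. C5-C8 drops to a single bond. C3-N9, a triple bond as drawn, drops to a double bond. At the saddle point, the reacting atoms C3, N9, N4, C8 and C5 form a ring of five atoms.

The product, `CC(C)N1C(=O)[C@@H:5]2[CH:3]=[N:9][NH:4][C@@H:8]2C1=O`, holds a new five-membered ring, fused to the old ring at C5-C8, and it carries no formal charges.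

Both barriers are electronic energies in the gas phase, counted from the complex of the two partners, on geometries from B3LYP-D3(BJ)/def2-SVP. From the separated molecules this step's barrier at M06-2X/def2-TZVP reads 1.0 kcal/mol; they first bind to a complex 6.5 kcal/mol below them, and from that complex the barriers here are counted.

From M06-2X/def2-TZVP to ωB97M-V/def2-TZVP this step's barrier goes from 7.5 kcal/mol to 6.6 kcal/mol: by -0.9 kcal/mol. The 285 steps of its class computed alike show -1.0 kcal/mol in the median for that change, eight of ten between -1.4 kcal/mol and -0.5 kcal/mol: this step lies inside that span. In eight of ten or more of these steps the class's median, added to the barrier at M06-2X/def2-TZVP, gave the barrier at ωB97M-V/def2-TZVP to within 0.5 kcal/mol: on a next step of the class computed alike allow for that much. For this step too the sum came within the allowance: 6.5 kcal/mol, 0.1 kcal/mol from its barrier at ωB97M-V/def2-TZVP; with nothing added the two barriers lie 0.9 kcal/mol apart; this step is itself among the 285 steps counted.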